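`O=c1o[cH:7][cH:3][cH:9][c:1]1Cl.c1csc([C:4]#[CH:5])c1>>O=C1O[C@@H:7]2[CH:3]=[CH:9][C@@:1]1(Cl)[C:4](c1cccs1)=[CH:5]2`

`O=c1o[cH:7][cH:3][cH:9][c:1]1Cl.CC(C)(C)[C:4]#[CH:5]>>CC(C)(C)[C:4]1=[CH:5][C@@H:7]2OC(=O)[C@@:1]1(Cl)[CH:9]=[CH:3]2`

The two reactions drawn here belong to one class: read from left to right, each is a Diels-Alder reaction of a 2-pyrone with an alkyne.

In both reactions the diene is the same pyrone, a six-membered ring that contains one oxygen atom and a carbonyl group, with a chlorine atom on the ring carbon beside the carbonyl carbon. That chlorine-bearing carbon is C1; C7 is bonded to the ring oxygen, and C9 and C3 lie between them, giving the diene the sequence C1, C9, C3, C7. The partner in the 2-thienyl member and in the tert-butyl member is a terminal alkyne with the triple bond C4-C5, in which C5 carries a hydrogen atom. Two bonds form, C1-C4 and C7-C5, and no bond breaks as drawn. C1-C9 and C3-C7 each drop to a single bond, and C9-C3 rises to a double bond. C4-C5 is a double bond in the product.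

The one group that is changed sits directly on C4, an atom that gains a bond. In the 2-thienyl member it is a five-membered sulfur-containing ring, attached through the carbon beside sulfur; in the tert-butyl member it is a carbon bearing three methyl groups. Each product is a bicyclic lactone with C1 and C7 as bridgeheads, joined by three bridges of two atoms each: the carbonyl carbon with the ring oxygen, C9 with C3, and C4 with C5.

One set of geometries, from B3LYP-D3(BJ)/def2-SVP, serves both kinds of energy, and the harmonic frequencies come from there too; a barrier means, for both members, the height above the separated molecules; gaps of 1.0 kcal/mol or less are left uncalled; all barriers here come from one level, B3LYP-D3(BJ)/def2-SVP, in the gas phase; to get the zero-point-corrected energy, the harmonic vibrations' zero-point energy is added to the electronic energy.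

The barriers in electronic energy are 12.2 kcal/mol for the 2-thienyl member and 17.6 kcal/mol for the tert-butyl member; the gap is 5.4 kcal/mol, and the lower barrier is the 2-thienyl member's.

The 2-thienyl member's barrier stands at 12.7 kcal/mol and the tert-butyl member's at 18.3 kcal/mol in the zero-point-corrected energy; the 2-thienyl member's is the lower by 5.6 kcal/mol.

The barriers move by +0.5 kcal/mol for the 2-thienyl member and by +0.7 kcal/mol for the tert-butyl member between electronic energy and the zero-point-corrected energy; with its sign, as the tert-butyl member's barrier less the 2-thienyl member's, the gap reads +5.4 kcal/mol and then +5.6 kcal/mol: a move of 0.2 kcal/mol.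

With 533 pairs of 315 reactions of this class counted, by size, the median move is 0.7 kcal/mol for a barrier and 0.2 kcal/mol for a gap, and eight gaps of ten move by 0.3 kcal/mol or less; where the gap is called in electronic energy, in 344 pairs, the order holds in the zero-point-corrected energy in 336, turns in none and is too close to call in 8; the count takes in this pair too.

If a further pair of this class is in question, the gap in the zero-point-corrected energy is estimated as the gap in electronic energy, plus or minus 0.3 kcal/mol in eight cases of ten; the barriers themselves move at least twice as far: 0.7 kcal/mol in the median against 0.2 kcal/mol; how true the harmonic treatment is lies outside these numbers.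

For this pair the gap's move is 0.2 kcal/mol: within the 0.3 kcal/mol that covers eight cases of ten; the 2-thienyl member has the lower barrier in electronic energy and in the zero-point-corrected energy alike: the order holds.

How often such an estimate holds was counted on some computed cases of the class; for further cases it may hold less often.

Outside that comparison, on the same geometries, the more reliable ωB97M-V/def2-TZVP gives electronic barriers of 20.8 kcal/mol for the 2-thienyl member and 24.4 kcal/mol for the tert-butyl member.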